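`CC(C)/[CH:3]=[S+:6]/[O-:9].c1cncc([C:7]#[CH:4])c1`

Take the two bonds that have to be made, C3-C4 and O9-C7, and read them off the reaction as drawn: `CC(C)/[CH:3]=[S+:6]/[O-:9].c1cncc([C:7]#[CH:4])c1>>CC(C)[C@H:3]1[S:6][O:9][C:7](c2cccnc2)=[CH:4]1`. As drawn, from left to right, this step is a 1,3-dipolar cycloaddition of a sulfine (a thiocarbonyl oxide) to an alkyne.

Now look at each molecule in turn. What is the left-hand partner? It is the sulfine `CC(C)/[CH:3]=[S+:6]/[O-:9]`: C3 carries one hydrogen and an isopropyl group and is drawn doubly bonded to S6, S6 carries a formal positive charge, and O9, singly bonded to S6, carries a formal negative charge. And the right-hand partner? It is `[CH:4]#[C:7]c1cccnc1`, a pyridine ring of six atoms with an alkyne on the ring carbon meta to the nitrogen. C7 is the alkyne carbon joined to that ring, and C4 is the terminal alkyne carbon with its one hydrogen.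

Which atom meets which? C3 of the sulfine bonds to C4, the terminal alkyne carbon, and O9 bonds to C7, the carbon that bears the pyridine ring. What about bonds to be broken? You will find none drawn as breaking outright: all the atoms joined in the reactants stay joined. C3-S6 drops to a single bond. C4-C7, a triple bond in the alkyne, is a double bond in the product. S6-O9 is drawn as a single bond on both sides of the arrow.

The product, `CC(C)[C@@H:3]1[CH:4]=[C:7](c2cccnc2)[O:9][S:6]1`, has a new ring of five atoms, made up of C3, C4, C7, O9 and S6, and the formal charges are gone. C3 is a stereocentre holding its hydrogen and isopropyl group, and C7 holds the pyridine ring and O9.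

Electronic energies in the gas phase, barriers from the separated molecules; both levels on geometries from B3LYP-D3(BJ)/def2-SVP. The barrier of this step: 9.5 kcal/mol at B3LYP-D3(BJ)/def2-SVP; 16.5 kcal/mol at B3LYP-D3(BJ)/def2-TZVP; the move, +7.0 kcal/mol. In its class, 511 steps computed alike, the same change comes to +8.2 kcal/mol in the median and to between +6.9 kcal/mol and +9.8 kcal/mol in eight of ten: this step lies inside that span. The barrier at B3LYP-D3(BJ)/def2-SVP with the class's median added came within 1.6 kcal/mol of the barrier at B3LYP-D3(BJ)/def2-TZVP in eight of ten or more of these steps: allow for as much on a next step of the class. For this step too the sum came within the allowance: 17.7 kcal/mol, 1.2 kcal/mol from its barrier at B3LYP-D3(BJ)/def2-TZVP.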